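What do people mean by the barrier of this step, when the same saddle point can be quoted as several numbers?

Take the bonds as drawn: in `O=[S@:6](c1ccco1)[O:5][CH2:4][C:2](Cl)=[CH2:1]>>O=[S:6](c1ccco1)([CH2:1][C:2](Cl)=[CH2:4])=[O:5]`, C1-S6 forms and C4-O5 breaks. As drawn, from left to right, this step is a [2,3] rearrangement of an allyl sulfinate to an allyl sulfone. Follow the atoms along the chain. C1-C2 drops to a single bond, C2-C4 rises to a double bond, and O5-S6 rises to a double bond, while the chlorine stays on C2. The allyl chain thus ends up attached to sulfur through its other end. At the transition state the reacting atoms form a ring of five atoms.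

Now the questions about its saddle point. How high does it stand above the reactant? Does that height stay put when the kind of energy changes? What happens to it when the geometries stay and the level changes? And where does the step end?

We need a convention before any number. Here the level is ωB97M-V/def2-TZVP//B3LYP-D3(BJ)/def2-SVP in the gas phase, energies are told in electronic energy and a barrier is measured from the reactant at its lowest located minimum, save where something else is named. On that convention, the calculation gives a barrier of 39.0 kcal/mol at ωB97M-V/def2-TZVP//B3LYP-D3(BJ)/def2-SVP in the gas phase, in electronic energy, above the reactant at its lowest located minimum.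

Let us go through the kinds of energy one at a time, with the same saddle point throughout. Zero-point energy is the next term, and with it the step has a barrier of 37.7 kcal/mol at ωB97M-V/def2-TZVP//B3LYP-D3(BJ)/def2-SVP in the gas phase, in electronic energy with zero-point energy, above the reactant at its lowest located minimum. Enthalpy comes next, with a barrier of 37.5 kcal/mol at ωB97M-V/def2-TZVP//B3LYP-D3(BJ)/def2-SVP in the gas phase, in enthalpy, above the reactant at its lowest located minimum. Free energy comes after that, with a barrier of 37.9 kcal/mol at ωB97M-V/def2-TZVP//B3LYP-D3(BJ)/def2-SVP in the gas phase, in free energy (harmonic, 1 atm), above the reactant at its lowest located minimum. Treating the low modes after Grimme leaves a barrier of 37.9 kcal/mol at ωB97M-V/def2-TZVP//B3LYP-D3(BJ)/def2-SVP in the gas phase, in free energy (low modes after Grimme, 1 atm), above the reactant at its lowest located minimum.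

The standard state of a free energy for a dissolved species is the fixed concentration to which that free energy is referred. Moving to that reference, the harmonic treatment shows a barrier of 37.9 kcal/mol at ωB97M-V/def2-TZVP//B3LYP-D3(BJ)/def2-SVP in the gas phase, in free energy (harmonic, 1 M), above the reactant at its lowest located minimum. The treatment of low modes on the same reference shows a barrier of 37.9 kcal/mol at ωB97M-V/def2-TZVP//B3LYP-D3(BJ)/def2-SVP in the gas phase, in free energy (low modes after Grimme, 1 M), above the reactant at its lowest located minimum.

Now hold the geometries and change the level. With the saddle point and the minima on both sides kept as optimised at B3LYP-D3(BJ)/def2-SVP, the barrier in electronic energy above the reactant at its lowest located minimum in the gas phase comes to 38.9 kcal/mol at B3LYP-D3(BJ)/def2-SVP, 31.5 kcal/mol at B3LYP-D3(BJ)/def2-TZVP, 45.0 kcal/mol at M06-2X/6-311+G(d,p), 45.3 kcal/mol at M06-2X/6-31G(d) and 39.0 kcal/mol at ωB97M-V/def2-TZVP. Against the level of the geometry, from B3LYP-D3(BJ)/def2-SVP to B3LYP-D3(BJ)/def2-TZVP//B3LYP-D3(BJ)/def2-SVP the barrier, counted from the reactant at its lowest located minimum, falls by 7.4 kcal/mol; both barriers are in electronic energy in the gas phase. Likewise, from B3LYP-D3(BJ)/def2-SVP to M06-2X/6-311+G(d,p)//B3LYP-D3(BJ)/def2-SVP the barrier, counted from the reactant at its lowest located minimum, rises by 6.1 kcal/mol; both barriers are in electronic energy in the gas phase. And from B3LYP-D3(BJ)/def2-SVP to M06-2X/6-31G(d)//B3LYP-D3(BJ)/def2-SVP the barrier, counted from the reactant at its lowest located minimum, rises by 6.4 kcal/mol; both barriers are in electronic energy in the gas phase.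

The step ends with a reaction energy of 2.1 kcal/mol at B3LYP-D3(BJ)/def2-SVP in the gas phase, in electronic energy, between the minima at the two ends of the path. It also has a reaction energy of -11.5 kcal/mol at ωB97M-V/def2-TZVP//B3LYP-D3(BJ)/def2-SVP in the gas phase, in electronic energy, between the minima at the two ends of the path.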